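The question is how high the barrier of the step `C(C)c1c2n[c:1]([Cl:8])c(cc2ccc1)/C=C1/C(NC(S1)=S)=O.c1ccc[c:9](c1)[O-:7]>>C1(NC(=S)S/C1=C\c1[c:1]([O:7][c:9]2ccccc2)nc2c(c1)cccc2CC)=O.[Cl-:8]` stands and what the bonds C1-O7 and C1-Cl8 measure at the transition state.

Seeing the structures, the forecaster reasoned that the ring nitrogen beside C1 could take up negative charge as the oxygen adds. In kind, the step is an attack by an anionic nucleophile at an aromatic carbon that carries a halogen. As drawn, the substrate bears Cl8 on C1, and the phenoxide carries O7 on C9. C1-O7 forms and C1-Cl8 breaks, so that O7 in the product is bonded to both C1 and C9, and Cl8 appears as chloride.

The forecaster reasoned that the neighbouring arylidene group should act as a strong acceptor through its conjugated carbonyl and thiocarbonyl. Both effects should make C1 quite electrophilic. Phenoxide was thought to be a weak nucleophile, and chloride should be a decent leaving group. The forecaster concluded that one transition state should dominate, essentially the addition event. The forecaster expected the carbon-oxygen bond to be well formed there, and it expected the carbon-chlorine bond to be stretched only moderately. The forecaster reasoned that the phenoxide oxygen should bind strongly to the acidic hydrogen on the nitrogen of the five-membered ring, and that giving up this binding should add to the barrier. The forecaster judged that the weak nucleophile and the lost binding would offset part of the strong activation.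

The source of both geometries and energies is a neural network potential named OrbMol v2. Energies are gas-phase electronic energy, counted from the partners' complex.

The calculation gives the step a barrier of 10.0 kcal/mol. The blind guess of 16.0 kcal/mol for the barrier ended up 6.0 kcal/mol too high. For the overall change it finds a reaction energy of -22.8 kcal/mol, between the path's two minima, where the products remain together as one complex. One conformer and arrangement of the partners was followed, and a lower one is not ruled out.

Now the geometry and the bonding of the saddle point. The charges and the Wiberg bond orders stem from GFN2-xTB. The phenoxide has given up electron density at the transition state, and the substrate has taken up electron density at the transition state. Within the phenoxide, the saddle point has C9-O7 with a bond order of 1.20 at the transition state.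

The carbon-oxygen bond comes next. The product carries C1-O7 of length 1.35 Å at the path's product end. The saddle point has C1-O7 with a bond order of 0.43 at the saddle and C1-O7 measuring 1.86 Å in the transition state. The forecast of 1.90 Å for C1-O7 was 0.04 Å too long.

The carbon-chlorine bond remains. The reactant carries C1-Cl8 measuring 1.75 Å at the start of the path. The saddle point has C1-Cl8 with a bond order of 0.90 at the saddle and C1-Cl8 measuring 1.80 Å at the transition state. The forecast of 2.00 Å for C1-Cl8 proved 0.20 Å too long. The potential stands in for ωB97M-V/def2-TZVPD. One shift fitted to DFT on steps of this kind lowered the energy of the saddle point by three tenths of a kcal/mol.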